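The bonds to be made and broken carry their atom labels in `C[CH3:1].N[C:7](O)=[O:5]>>C[CH2:1][C:7](N)(O)[OH:5]`. The class of this step gathers steps that start from two molecules, drawn from a public data set and recomputed at one level, in each of which, as here, a carbon-carbon bond forms, a hydrogen-oxygen bond forms, a carbon-hydrogen bond breaks and a carbon-oxygen double bond becomes a single bond. The class takes in which changing bonds share an atom and leaves out all else in a structure; in size the members go up to 10 non-hydrogen atoms.

On the left stand two small molecules. The partner `C[CH3:1]` is ethane, two carbons joined by a single bond. C1 is one of those carbons: it carries the other carbon as a methyl group, the hydrogen H1 and two further hydrogens. The partner `N[C:7](=[O:5])O` is carbamic acid. Its carbon, C7, carries three groups: an amino group, a hydroxyl group and the oxygen O5, joined to C7 by a double bond. O5 has no other neighbour.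

The hydrogen H1 has to leave C1 and end up on O5: the C1-H1 bond breaks and the H1-O5 bond forms. C1 joins C7 in the new C1-C7 bond, and C7-O5 drops to a single bond. At the saddle point the reacting atoms C1, H1, O5 and C7 form a ring of four atoms. The product `C[CH2:1][C:7](N)(O)[OH:5]` is one molecule with a chain of three carbons. C7 now bears the ethyl group, the amino group and two hydroxyl groups, one of them made of O5 and H1.

One level throughout, B3LYP-D3(BJ)/def2-SVP, geometries and harmonic frequencies included; 298.15 K, ideal gases at 1 atm each; in this class two molecules meet at the saddle point; each barrier is taken from the separated molecules. To reach a free energy of activation the electronic barrier is corrected for zero-point energy, for thermal enthalpy and, through minus the temperature times its change, for entropy. +7.8 kcal/mol: that is the correction of this step, whose barrier is 79.7 kcal/mol in electronic energy and 87.5 kcal/mol in free energy. The entropy term alone comes to +10.8 kcal/mol: at the saddle point two molecules move as one unit, and free motion has turned into vibration. The class is counted over 86 steps: their median correction is +9.3 kcal/mol, and four in five of them fall between +7.4 kcal/mol and +10.7 kcal/mol; the step told here lies inside that range. A margin of 1.9 kcal/mol around the electronic barrier plus 9.3 kcal/mol took in at least four in five of these steps: keep it for a further step. For this step the sum is 89.0 kcal/mol, the computed barrier 87.5 kcal/mol: a gap of 1.5 kcal/mol, inside the margin.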